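`C1C[N+:2]([O-:3])=[CH:9]C1.CC/[CH:1]=[N:8]/C`

We begin with the ring of five atoms in which the bonds change, C9, N2, O3, C1 and N8, and we write the whole step on the board: `C1C[N+:2]([O-:3])=[CH:9]C1.CC/[CH:1]=[N:8]/C>>CC[C@H:1]1[O:3][N:2]2CCC[C@@H:9]2[N:8]1C`.

As drawn, from left to right, this step is a 1,3-dipolar cycloaddition of a nitrone to an imine.

Partner A is `[O-:3][N+:2]1=[CH:9]CCC1`, which bears N2, O3 and C9, and partner B is `CC/[CH:1]=[N:8]/C`, which bears C1 and N8.

Let us read the drawing. N2 carries a formal positive charge and O3 a formal negative one, and both are neutral in the product. C9 carries one hydrogen and lies with N2 in the five-membered ring of partner A. C1 carries the ethyl group and one hydrogen, and N8 carries the methyl group. Two bonds form, C9-N8 and O3-C1. C9-N2 drops to a single bond, and N8-C1 drops to a single bond.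

Now the saddle point, which is the exo one. How long are the two new bonds there? The optimised structure has C9-N8 at 1.97 Å and O3-C1 at 2.00 Å at the transition state. The finished ring has a C9-N8 distance of 1.48 Å at the product end of the path and an O3-C1 distance of 1.44 Å.

How far has each bond travelled? For this we need a common measure: the charges are IAO charges and the bond orders are of Wiberg's kind, in the IAO basis, at B3LYP-D3(BJ)/def2-SVP. In the calculation, C9-N8 has covered 47% of the way to its product bond order at the transition state, and O3-C1 has covered 42% of the way to its product bond order. On average the two forming bonds stand at 44% of their change in bond order, and this is a central transition state. The two drawn double bonds show a bond order of 1.31 for C9-N2 at the transition state and a bond order of 1.47 for N8-C1. O3-N2, drawn single on both sides, shows a bond order of 1.15 for O3-N2. Along the path the bonds change in one stage.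

Which partner gives electrons? At the saddle point we find a net charge of 0.01 e on partner A at the transition state and a net charge of -0.01 e on partner B at the transition state. And which pair of frontier orbitals lies closer? The gap from the HOMO of partner A to the LUMO of partner B at B3LYP-D3(BJ)/def2-SVP, 5.8 eV, is smaller than the gap from the HOMO of partner B to the LUMO of partner A at B3LYP-D3(BJ)/def2-SVP, 6.3 eV.

Now we turn to energies. The level is ωB97M-V/def2-TZVP//B3LYP-D3(BJ)/def2-SVP in the gas phase, the energies are given in free energy (low modes after Grimme, 1 M) and a barrier is counted from the complex of the two partners, unless something else is named.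

What does it cost to bend each partner into shape? The electronic distortion energy of partner A at B3LYP-D3(BJ)/def2-SVP in the gas phase, 19.5 kcal/mol, is larger than that of partner B, 9.8 kcal/mol. On the other side of the ledger stands an electronic interaction energy of -22.0 kcal/mol between the two distorted partners at the transition state at B3LYP-D3(BJ)/def2-SVP in the gas phase.

How high is the climb? The calculation puts it at a barrier of 19.5 kcal/mol at ωB97M-V/def2-TZVP//B3LYP-D3(BJ)/def2-SVP in the gas phase, in free energy (low modes after Grimme, 1 M), above the complex of the two partners.

Where does the step end? Its balance is a reaction energy of -10.4 kcal/mol at ωB97M-V/def2-TZVP//B3LYP-D3(BJ)/def2-SVP in the gas phase, in free energy (low modes after Grimme, 1 M), between the minima at the two ends of the path.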